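A: `[H]/N=N\[CH:2]([OH:8])[CH2:1]C>>C[CH3:1].[H]/N=N\[CH:2]=[O:8]` is the first reaction, and `[H]/N=[C:10](/ON)[C:6](=[O:7])[NH:5]N>>[O+:7]#[C-:6].[H]/N=[C:10](/ON)[NH:5]N` is the second reaction.

B: Take the left side of the first reaction. Name what C2 carries.

A: One molecule goes in, built on a chain of three carbons with C2 at its end. C2 carries four things: a hydrogen, the hydroxyl group with O8 and H8, a diazenyl group, and the methylene carbon C1. The diazenyl group is two nitrogens joined by a double bond, with a hydrogen on the outer nitrogen. C1 carries a methyl group and two hydrogens of its own. Counting off the drawing gives eight bonds to hydrogen: one on the outer nitrogen, one on C2, H8 on O8, two on C1 and three on the methyl group.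

B: Now the bonds around C2, with the hydroxyl group in view.

A: H8-O8 breaks, and C1-C2 breaks. C1-H8 forms, so the hydroxyl hydrogen ends on the methylene carbon. C2-O8, a single bond on the left, rises to a double bond. Two bonds break and one forms, and the carbon-oxygen bond counts in neither. The reacting atoms C1, C2, O8 and H8 form a ring of four atoms at the transition state.

B: Read the right side for me, with C1 gone from C2.

A: Two molecules stand there. C1, with its methyl group and now with the former H8, is ethane. C2 keeps its hydrogen and its diazenyl group and holds O8 as a formyl group. A carbon-hydrogen bond on C1 and a carbon-oxygen double bond are there at the end that were absent at the start, and the chain of three carbons has come apart. The diazenyl group stands as drawn on both sides.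

B: Four atoms in that ring, then, with H8 travelling from O8 to C1.

A: The level is ωB97M-V/def2-TZVP on geometries from B3LYP-D3(BJ)/def2-SVP in the gas phase throughout; each barrier is counted from the minimum at the reactant end of the path. Temperature 298.15 K; zero-point and thermal terms from a frequency calculation at B3LYP-D3(BJ)/def2-SVP. The barrier of the first reaction, kind by kind, in kcal/mol: 93.7 (electronic energy), 87.8 (with zero-point energy), 88.0 (enthalpy), 87.2 (free energy, harmonic, 1 atm), 87.4 (free energy, low modes after Grimme, 1 M).

B: Turn to the second reaction. Name the groups on C10 and on C6.

A: One molecule goes in here too, and C10 and C6 are bonded to each other. C10 carries an imine group, a double bond to a nitrogen that bears a hydrogen, and an aminooxy group, an oxygen with an amino group on it. C6 is a carbonyl carbon, with O7 on it by a double bond, and its third partner is N5. N5 bears one hydrogen and an amino group, so C6, O7 and N5 make up a hydrazide. Counting off the drawing gives six bonds to hydrogen: one on the imine nitrogen, two on the aminooxy group, one on N5 and two on the terminal amino group.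

B: Now the bonds at C6, with O7 in view.

A: C6-C10 breaks, and N5-C6 breaks, so C6 is cut free with O7 on it. N5-C10 forms: the nitrogen N5 ends on C10, the atom that its old carbon was bonded to. C6-O7, drawn double on the left, is drawn triple on the right. Again two bonds break and one forms. Three of the four named atoms, N5, C6 and C10, form a ring at the transition state, and C6-O7 lies outside it.

B: Read the right side, with C6 and O7 gone from the chain.

A: Two molecules again. C6 and O7 alone are carbon monoxide, drawn with a triple bond and a formal charge on each atom, plus on oxygen and minus on carbon. In the other molecule C10 keeps its imine group and its aminooxy group and now carries N5 directly, with the amino group still on N5. A carbon-nitrogen bond stands at the end that was absent at the start, and the carbonyl group has left the molecule.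

B: Three atoms in that ring, then, with N5 travelling from C6 to C10.

A: For the second reaction, in kcal/mol: 90.0 in electronic energy, 86.3 with zero-point energy, 86.4 as an enthalpy, 86.8 as a free energy (harmonic, 1 atm), 86.7 as a free energy (low modes after Grimme, 1 M).

B: Each left side holds one molecule, each bearing an outer nitrogen with a hydrogen on it, and each right side holds two.

A: A move of the standard state from 1 atm to 1 M changes neither free-energy barrier: one species goes in and one saddle point comes out in each reaction. Apart from the standard state, the last step moves the first reaction's barrier by about +0.2 and the second's by about -0.2 kcal/mol: the low modes' treatment after Grimme.

B: Set the hydroxyl group of one drawing beside the hydrazide of the other.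

A: Both reactions lose a carbon-carbon bond, both break two bonds and form one, and in both a bond between carbon and oxygen ends with one more drawn bond. The travelling atom is a hydrogen in the first reaction and a nitrogen in the second. The new bond joins carbon to hydrogen in the first reaction and nitrogen to carbon in the second. The first reaction has three carbons, one oxygen and two nitrogens; the second has two carbons, two oxygens and four nitrogens. The small molecule released is ethane in the first reaction and carbon monoxide in the second. The ring of reacting atoms holds four atoms in the first reaction and three in the second. Across the two drawings, in the first reaction a hydrogen is among the atoms whose bonds form or break, in the second reaction none is; both start from one molecule and end as more than one; the two are paired because their electronic barriers lie within 5.0 kcal/mol, their heavy atoms within three, they share no molecule and are not of one class. The first reaction's barrier is the higher by 3.7 kcal/mol in electronic energy; in free energy (low modes after Grimme, 1 M) no more than 1.0 kcal/mol lies between the two. Step by step, the first reaction's barrier less the second's changes by -2.2 with zero-point energy, by +0.1 on the way to enthalpy, by -1.2 on the way to free energy and by +0.3 kcal/mol in the last step: together -3.0 kcal/mol, from +3.7 kcal/mol in electronic energy to +0.7 kcal/mol in free energy (low modes after Grimme, 1 M); a plus raises the first reaction's barrier against the second's. Of the four steps zero-point energy moves the gap most; among pairs of this kind (a hydrogen at the changing bonds in one reaction alone; both from one molecule to more than one) drawn as this one is, computed alike, in which one step leads at all, it is that step in 81 of every 100. Zero-point energy shifts the first reaction's barrier by -5.9 and the second reaction's by -3.7 kcal/mol; 2.2 kcal/mol lies between the two steps, and the lower one is the first reaction's.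

B: H8-O8 is the bond of the hydroxyl group on C2, and it breaks.

A: The first reaction has eight modes above 2,500 cm-1 in the reactant and seven at the saddle point; the second has six and six; in both the first count equals the number of bonds to hydrogen atoms; in the first reaction one bond to hydrogen breaks, H8-O8, and one such mode is missing at the saddle point; in the second reaction none breaks and none is missing. Split between the bonds to hydrogen and everything else, of the two zero-point steps the modes above 2,500 cm-1 give -5.4 in the first reaction and -0.2 kcal/mol in the second, 5.2 kcal/mol apart, the lower in the first reaction; all other modes together give -0.5 in the first and -3.5 kcal/mol in the second. Back to the hydroxyl hydrogen of the first reaction and the four labelled heavy atoms of the second: in this pair, as in 82 of 100 of its kind, the lower zero-point step is that of the reaction with a hydrogen among the atoms whose bonds form or break; here every pair of the kind is counted, whichever step leads, and only the two zero-point steps are compared. The modes above 2,500 cm-1 are the stretches of the bonds to hydrogen; in the first reaction the hydrogen whose bond breaks has no such stretch at the saddle point, and that stretch's zero-point energy comes off the barrier; all other modes together take back 3.0 kcal/mol of the 5.2 kcal/mol that the modes above 2,500 cm-1 put between the two zero-point steps.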